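The reactant `CO[C:6](=[O:9])C[N:5](N)[CH:1](C)[CH3:7]` has three groups on N5: an amino group, an isopropyl group attached through C1, and a methylene group that links N5 to the ester carbon C6. C6 bears the methoxy group and the carbonyl oxygen O9. C1 bears one methyl group and C7, the second methyl carbon, which holds H7. The step as drawn is `CO[C:6](C[N:5](N)[CH:1](C)[CH3:7])=[O:9]>>C[CH:1]=[CH2:7].CO[C:6]1([OH:9])C[N:5]1N`.

Reading across the arrow, H7 passes from C7 to O9 while N5 leaves C1 and attaches to C6. N5-C6 forms, O9-H7 forms, C7-H7 breaks and C1-N5 breaks. C6-O9 drops to a single bond, and C1-C7 rises to a double bond. The three carbons of the isopropyl group depart as propene, `[CH2:7]=[CH:1]C`. The other product, `CO[C:6]1([OH:9])C[N:5]1N`, has a three-membered ring made of C6, N5 and the methylene carbon. In that ring, C6 carries the methoxy group and a hydroxy group built from O9 and the former H7, and N5 keeps its amino group.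

At the saddle point the reacting atoms C1, C7, H7, O9, C6 and N5 form a ring of six atoms. This saddle point and the minima on both sides were optimised at B3LYP-D3(BJ)/def2-SVP, and each other level here is a single point on those geometries. How high is the barrier at the geometry's own level? What do M06-2X/def2-TZVP and ωB97M-V/def2-TZVP give for this saddle point? How far does each of them lie from the geometry's own level?

What follows is electronic energy at B3LYP-D3(BJ)/def2-SVP in the gas phase wherever nothing else is named, with each barrier counted from the minimum at the reactant end of the path. In the calculation the step faces an 84.1 kcal/mol barrier in electronic energy above the minimum at the reactant end of the path at B3LYP-D3(BJ)/def2-SVP in the gas phase. The first single point gives an 85.5 kcal/mol barrier in electronic energy above the minimum at the reactant end of the path at M06-2X/def2-TZVP//B3LYP-D3(BJ)/def2-SVP in the gas phase. The second single point gives an 86.9 kcal/mol barrier in electronic energy above the minimum at the reactant end of the path at ωB97M-V/def2-TZVP//B3LYP-D3(BJ)/def2-SVP in the gas phase.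

Now the two ends of the path. The optimised minima give a reaction energy in electronic energy between the minima at the two ends of the path at B3LYP-D3(BJ)/def2-SVP in the gas phase that comes to 54.8 kcal/mol. The first single point yields a reaction energy in electronic energy between the minima at the two ends of the path at M06-2X/def2-TZVP//B3LYP-D3(BJ)/def2-SVP in the gas phase that comes to 49.4 kcal/mol. The second yields a reaction energy in electronic energy between the minima at the two ends of the path at ωB97M-V/def2-TZVP//B3LYP-D3(BJ)/def2-SVP in the gas phase that comes to 51.5 kcal/mol.

Now the shifts of the barrier against the geometry's own level, in the same order. For the first single point, in electronic energy in the gas phase, the change from B3LYP-D3(BJ)/def2-SVP to M06-2X/def2-TZVP//B3LYP-D3(BJ)/def2-SVP raises the barrier, counted from the minimum at the reactant end of the path, by 1.3 kcal/mol. For the second, in electronic energy in the gas phase, the change from B3LYP-D3(BJ)/def2-SVP to ωB97M-V/def2-TZVP//B3LYP-D3(BJ)/def2-SVP raises the barrier, counted from the minimum at the reactant end of the path, by 2.8 kcal/mol.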